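`Cl[C:3]#[N+:8][N-:9]c1ccccc1.OC[C:4]#[CH:6]>>OC[c:4]1[n:9](-c2ccccc2)[n:8][c:3](Cl)[cH:6]1`

`Cl[C:3]#[N+:8][N-:9]c1ccccc1.CC[C:4]#[CH:6]>>CC[c:4]1[n:9](-c2ccccc2)[n:8][c:3](Cl)[cH:6]1`

The two reactions shown share their class: either one, taken from left to right as drawn, is a 1,3-dipolar cycloaddition of a nitrile imine to an alkyne.

Same in both reactions: the left-hand side holds the nitrile imine, with chlorine on C3, C3 triple-bonded to N8, N8 joined to N9, and a phenyl ring on N9; N8 carries the formal plus charge and N9 the formal minus charge. Its partner on the left-hand side is a terminal alkyne, C4 triple-bonded to C6, with one hydrogen on C6. The right-hand side is one neutral molecule built on a five-membered ring of C3, N8, N9, C4 and C6. Two bonds form, in both members: C3-C6 and N9-C4. The triple bonds C3-N8 and C6-C4 are lost; each pair of atoms stays joined by a ring bond. The formal charges on N8 and N9 are gone as well.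

The changed group is the one on C4: the hydroxymethyl member has a hydroxymethyl group there, the ethyl member an ethyl group. On the left-hand side it sits directly on alkyne carbon C4, an atom whose bonds change. On the right-hand side it sits on ring atom C4, with the new N9-C4 bond beside it. In each member a methylene carbon is the atom joined to C4; beyond that carbon stands a hydroxyl oxygen in the hydroxymethyl member and a methyl carbon in the ethyl member.

The structures of reactants and products were optimised once, at B3LYP-D3(BJ)/def2-SVP, and their harmonic frequencies come from that level too; the level B3LYP-D3(BJ)/def2-SVP and the gas phase are common to the four reaction energies; lower means more negative or less positive, and a lower member is named only where the two differ by more than 1.0 kcal/mol; a reaction energy is, for both members, the difference between the separate, relaxed molecules of the two sides, left-hand side subtracted from right-hand side; free energy is meant at 298.15 K, with each molecule as an ideal gas at 1 atm; two molecules end as one in both reactions: translation and rotation are given up for vibration, a loss of entropy that the free energy counts and the electronic energy does not.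

In electronic energy, -116.3 kcal/mol is computed as the reaction energy of the hydroxymethyl member, -111.8 kcal/mol as that of the ethyl member: a difference of 4.5 kcal/mol, and the hydroxymethyl member lies lower.

In free energy the reaction energy of the hydroxymethyl member is -95.9 kcal/mol and that of the ethyl member -92.2 kcal/mol: the hydroxymethyl member is lower in reaction energy by 3.7 kcal/mol.

Subtracting the hydroxymethyl member's reaction energy from the ethyl member's gives the energy of a formal exchange: the ethyl member's reaction forwards, the hydroxymethyl member's backwards.

Between electronic energy and free energy the shifts in reaction energy are +20.4 kcal/mol for the hydroxymethyl member, +19.6 kcal/mol for the ethyl member; the difference between the two changes by 0.8 kcal/mol, from +4.5 kcal/mol to +3.7 kcal/mol.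

In this class, where 114 pairs of 136 reactions are counted, 0.4 kcal/mol is the median size of a difference's change, 19.5 kcal/mol that of a reaction energy's shift; in eight pairs out of ten the change is 1.0 kcal/mol or less; for the 87 pairs that can be ranked in electronic energy, the ranking in free energy is the same in 83, reversed in 1 and too close to call in 3; that count includes this pair.

If the pair is a new one of this class, take the difference in free energy to be its value in electronic energy: within 1.0 kcal/mol of that value eight times out of ten; the ranking is kept in 83 of 87 ranked pairs; single reaction energies are shifted at least twice as much, 19.5 kcal/mol against 0.4 kcal/mol in the median; whether the harmonic treatment is right in itself, these counts do not say.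

In this pair the difference changes by 0.8 kcal/mol, within the rule's 1.0 kcal/mol; and the hydroxymethyl member keeps the lower reaction energy from electronic energy to free energy.

How often such an estimate holds was counted on some computed cases of the class; for further cases it may hold less often.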